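Put this step on the board and read it with me: `Clc1ccc([C:3]#[N+:1][S-:7])cc1.c1coc([C:5]#[CH:9])c1>>Clc1ccc(-[c:3]2[n:1][s:7][c:5](-c3ccco3)[cH:9]2)cc1`.

The forecaster thought of the molecule on the left as a high-energy, weakly bound dipole with a small frontier gap, and it reasoned that the barrier should therefore be low. The step drawn here, read from left to right, is a 1,3-dipolar cycloaddition of a nitrile sulfide to an alkyne. Partner A is `[S-:7][N+:1]#[C:3]c1ccc(Cl)cc1`, which bears N1, C3 and S7, and partner B is `[CH:9]#[C:5]c1ccco1`, which bears C5 and C9.

Now read the drawing the way you would at your desk. What must happen to the atoms? Two bonds form, C3-C9 and S7-C5. C3 carries the chlorophenyl group, C5 carries the furan ring, and C9 carries a hydrogen atom. The product on the right holds a five-membered ring of nitrogen, sulfur and three carbons.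

Which contact would be the shorter at the saddle point, for somebody holding only these structures? The forecaster reasoned that the chlorophenyl group should make C3 a better acceptor. It reasoned that the furyl group should act as a donor and polarize the alkyne toward a large occupied-orbital coefficient on C9. The forecaster concluded that C3-C9 should be the leading interaction. The forecaster argued that the sulfur end should stay at a longer distance, since it thought sulfur the less electrophilic terminus and its overlap should build up further out. It reasoned as well that a bond to sulfur should be long by nature, which would stretch S7-C5 at the saddle point.

And where on the path would that saddle point lie? The forecaster expected an early transition state, because it pictured a low barrier and a strongly exothermic ring closure. Both partners should stay close to linear there, with slight bending at C3 and at the alkyne ends. The forecaster reasoned that counting from the weak complex should push the electronic barrier up slightly.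

Now you can turn to the calculation. How far apart do the reacting atoms stand at the top of the path? The optimised structure has a C3-C9 distance of 2.33 Å at the transition state. The forecast of 2.22 Å for C3-C9 came out 0.11 Å too short, which counts as a hit. Turn to the sulfur end of that structure, which has an S7-C5 distance of 2.78 Å. The forecast of 2.58 Å for S7-C5 came out 0.20 Å too short. And where do these atoms finish? The finished ring has a C3-C9 distance of 1.43 Å at the product end of the path and an S7-C5 distance of 1.74 Å.

Next come the energies. Barriers are counted from the complex of the two partners; unless something else is named they are given in electronic energy, in the gas phase, at PBE0-D3(BJ)/def2-TZVP//B3LYP-D3(BJ)/def2-SVP. Across the whole step the calculation gives a -85.6 kcal/mol reaction energy in electronic energy between the minima at the two ends of the path at PBE0-D3(BJ)/def2-TZVP//B3LYP-D3(BJ)/def2-SVP in the gas phase. How high is the pass on the way there? On the geometries optimised at B3LYP-D3(BJ)/def2-SVP, the saddle point's and those of the minima on both sides, the barrier in electronic energy above the complex of the two partners in the gas phase comes to 15.7 kcal/mol at B3LYP-D3(BJ)/def2-SVP, 15.7 kcal/mol at B3LYP-D3(BJ)/def2-TZVP, 18.6 kcal/mol at M06-2X/6-311+G(d,p), 17.8 kcal/mol at M06-2X/def2-TZVP and 14.2 kcal/mol at PBE0-D3(BJ)/def2-TZVP. The blind forecast of 9.5 kcal/mol for the barrier in electronic energy above the complex of the two partners at PBE0-D3(BJ)/def2-TZVP//B3LYP-D3(BJ)/def2-SVP in the gas phase came out 4.7 kcal/mol too low.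

One question remains: what does the structure at the top look like? Charges are IAO charges and bond orders are Wiberg bond orders in the IAO basis, at B3LYP-D3(BJ)/def2-SVP. There you find a C3-C9 bond order of 0.22 at the transition state and an S7-C5 bond order of 0.19. The two bonds drawn as triple bonds in the partners show a C3-N1 bond order of 2.15 and a C9-C5 bond order of 2.54. Which way has charge moved by then? Partner A has given up 0.07 e of charge at the transition state, and partner B has taken up 0.07 e of charge at the transition state. How far along are the new bonds? C3-C9 stands at 17% of its change in bond order at the transition state, and S7-C5 stands at 16% of its change in bond order. C3-C9 and S7-C5 are about equally far along at the transition state, with a synchronicity of 0.97 at the transition state. On average the two forming bonds stand at 17% of their change in bond order at the transition state. And how many stages do you count? The path has a single stage. The blind forecast that the transition state would be early holds: this is an early transition state. On the same geometries the more reliable ωB97M-V/def2-TZVP gives this step a reaction energy of -81.5 kcal/mol.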